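The reacting atoms of the reactant `c1cc([C:5]([O:3][CH2:9][CH:7]=[CH2:1])=[S:4])ccn1` lie around C5, a thiocarbonyl carbon that bears a pyridine ring through the ring carbon opposite the nitrogen. C5 carries S4 by a double bond and O3 by a single bond, and O3 bears an allyl group: C9 is a methylene carbon bound to O3, C7 bears one hydrogen, and C1 is the methylene end of the double bond C7-C1. This reactant is an O-allyl ester of a pyridine carbothioic acid. The product `c1cc([C:5](=[O:3])[S:4][CH2:1][CH:7]=[CH2:9])ccn1` is the S-allyl ester of the same acid, with a carbonyl group at C5. As drawn, from left to right, this step is a [3,3] rearrangement of an O-allylic thiono compound to the S-allylic thiolo compound, drawn as one step. On the product side, S4-C1 is a new single bond, and O3-C9 is gone. C5-O3 rises to a double bond, and S4-C5 drops to a single bond. Within the allyl group, C9-C7 rises to a double bond and C7-C1 drops to a single bond. In the product, C1 is the methylene carbon bound to S4, and C9 is the methylene end of the new double bond. S4 has two carbon neighbours, C5 and C1, and O3 has C5 alone. Each reaction energy is taken between the reactant and the product, each at its lowest located minimum; all energies are electronic energies in the gas phase; one set of geometries, optimised at B3LYP-D3(BJ)/def2-SVP, serves both levels. From M06-2X/def2-TZVP to ωB97M-V/def2-TZVP this step's reaction energy goes from -10.5 kcal/mol to -12.0 kcal/mol; that is a shift of -1.5 kcal/mol. Over 344 counted steps of this class, the same change of level shifts the reaction energy by -1.4 kcal/mol in the median, by -1.8 kcal/mol to -1.1 kcal/mol in eight of ten; this step, one of those counted, lies inside that span. For a further step in this class, its reaction energy at M06-2X/def2-TZVP less 1.4 kcal/mol stands for the one at ωB97M-V/def2-TZVP, allowing 0.4 kcal/mol, that span's farthest reach from its median; the margin tells how well the one level can stand in for the other in this class, not how accurate either is. This step by the rule: -10.5 kcal/mol less 1.4 kcal/mol comes to -11.9 kcal/mol; the value computed at ωB97M-V/def2-TZVP is -12.0 kcal/mol; the difference, 0.1 kcal/mol, is inside the margin.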